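How high is the barrier of the step `CC(C)C[c:5]1[n:9][n:1][cH:7][n:2][n:8]1.CO[C:6]#[CH:10]>>CO[C:6]1=[CH:10][C@H:7]2[N:1]=[N:9][C@:5]1(CC(C)C)[N:8]=[N:2]2`, how long are its two forming bonds at the transition state, and where on the path does that transition state stand?

On seeing the structures the forecaster reasoned that the six-membered ring with its four nitrogens should be poor in electrons and should act as a diene across C5 and C7. The methoxy group on C6 was thought to make the alkyne rich in electrons, so that it should serve as the dienophile.

The step drawn here, read from left to right, is a Diels-Alder reaction of an azine with an alkyne.

Partner A is `CC(C)C[c:5]1[n:9][n:1][cH:7][n:2][n:8]1`, which bears N1, N2, C5, C7, N8 and N9, and partner B is `[CH:10]#[C:6]OC`, which bears C6 and C10. In the ring of partner A the atoms run C5, N9, N1, C7, N2, N8, which places C5 and C7 opposite each other. C5 carries the isobutyl group and C7 carries a hydrogen. In partner B the methoxy group stands on C6 and a hydrogen stands on C10. Two bonds form, C5-C6 and C7-C10, and they give a bicycle with three bridges between C5 and C7: N9 and N1, N8 and N2, C6 and C10. C6-C10 is drawn triple on the left and double on the right, and N8-N2 and N9-N1 are drawn double in the product.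

The forecaster reasoned that the methoxy group should push electron density onto C10. It judged C7 to be the more electrophilic ring carbon, and it thought the isobutyl group should shield C5. The forecaster expected C7-C10 to be the shorter of the two forming bonds at the transition state, and it expected C5-C6 to stay long between the two more substituted atoms. The forecaster thought an alkyne a less willing dienophile than an alkene. It reasoned that the strong donor on C6 should make up for that, and it inferred a figure for the barrier from there. The forecaster expected a strongly exothermic step, and it concluded that with one bond already substantial the transition state should be central.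

Now to the calculation, beginning with the geometry. The transition state shows a single imaginary frequency of 477i cm-1. Along the path the bonds change in one stage. Of the stretching of the two forming bonds in the imaginary mode, C5-C6 makes up 42%.

On the side of the isobutyl group, the path ends with C5-C6 at 1.50 Å at the product end of the path, and the optimised transition state has C5-C6 at 2.30 Å at the transition state. The forecast of 2.55 Å for C5-C6 was 0.25 Å too long.

On the opposite side of the ring, the path ends with C7-C10 at 1.49 Å at the product end of the path, and the transition state has C7-C10 at 2.13 Å at the transition state. The forecast of 2.15 Å for C7-C10 was 0.02 Å too long, which counts as a hit.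

To gauge progress along the new bonds, note that bond orders are Wiberg bond orders in the IAO basis, at B3LYP-D3(BJ)/def2-SVP. The transition state carries a C5-C6 bond order of 0.25 at the transition state and a C7-C10 bond order of 0.34. Elsewhere in the structure stand an N8-N2 bond order of 1.58, an N9-N1 bond order of 1.58 and a C6-C10 bond order of 2.37. C5-C6 has covered 25% of the way to its product bond order, and C7-C10 has covered 32% of the way to its product bond order. The two forming bonds have made 29% of their change in bond order on average. The blind forecast that the transition state would be central does not hold: the transition state is early.

Next come the frontier orbitals of the two partners. The gap from the HOMO of partner A to the LUMO of partner B at B3LYP-D3(BJ)/def2-SVP, 7.8 eV, is larger than the gap from the HOMO of partner B to the LUMO of partner A at B3LYP-D3(BJ)/def2-SVP, 3.6 eV.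

The energies remain. Unless something else is named, barriers are counted from the separated molecules and given in enthalpy, in the gas phase, at ωB97M-V/def2-TZVP//B3LYP-D3(BJ)/def2-SVP. For the step as a whole the calculation has a reaction energy that comes to -44.9 kcal/mol between the separate, relaxed molecules of the two sides, in enthalpy at ωB97M-V/def2-TZVP//B3LYP-D3(BJ)/def2-SVP in the gas phase. Taking each partner into its shape at the transition state has a price, and the electronic distortion energy of partner B at B3LYP-D3(BJ)/def2-SVP in the gas phase, 11.9 kcal/mol, is smaller than that of partner A, 16.5 kcal/mol. Between the two distorted partners stands an electronic interaction energy of -15.2 kcal/mol between the two distorted partners at the transition state at B3LYP-D3(BJ)/def2-SVP in the gas phase.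

How high is the barrier itself? One set of structures, the saddle point and the minima on both sides as optimised at B3LYP-D3(BJ)/def2-SVP, gives a barrier in enthalpy above the separated molecules in the gas phase of 13.4 kcal/mol at B3LYP-D3(BJ)/def2-SVP, 20.4 kcal/mol at B3LYP/6-31G(d), 13.9 kcal/mol at PBE0-D3(BJ)/def2-TZVP, 17.5 kcal/mol at ωB97X-D/def2-SVP and 18.0 kcal/mol at ωB97M-V/def2-TZVP. The blind forecast of 15.0 kcal/mol for the barrier in enthalpy above the separated molecules at ωB97M-V/def2-TZVP//B3LYP-D3(BJ)/def2-SVP in the gas phase was 3.0 kcal/mol too low.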